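Bonds to make and break in `O(c1ccc(-c2[c:7]([Cl:3])nc(c(n2-c2ccccc2)=O)Cl)cc1)C.C[NH:1]C>>c1(Cl)c(n(-c2ccccc2)c(-c2ccc(cc2)OC)[c:7](n1)[NH+:1](C)C)=O.[Cl-:3]`: C7-N1 forms, C7-Cl3 breaks. As drawn, the step is an attack by a neutral amine at a heteroaryl carbon that carries chlorine.

Reading the drawing: the central ring of the substrate has six atoms, four carbons and two nitrogens. C7 is one of those ring carbons. It is bonded to a ring nitrogen, to Cl3, and to the ring carbon that bears the methoxyphenyl group. The other ring nitrogen carries a phenyl group and is bonded to the carbonyl carbon. Next to that carbonyl carbon stands a second chlorine-bearing carbon, which is bonded in turn to the nitrogen beside C7. That second carbon-chlorine bond is the same on both sides of the arrow. On the amine side, N1 has two methyl groups and one hydrogen. In the product N1 keeps all three and gains C7 as a fourth neighbour, with a formal positive charge, and Cl3 is a chloride ion.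

Open questions. At the saddle point, how long are C7-N1 and C7-Cl3, and how far has each bond changed? Which partner gives up charge there? How large is the barrier, and where does the step come out?

Lengths come before energies. The substrate shows C7-Cl3 measuring 1.73 Å at the path's start. For the two bonds in question, the calculation finds lengths of 1.85 Å for C7-N1 and 1.96 Å for C7-Cl3 in the transition structure. The substituted ring in the product has C7-N1 of length 1.46 Å at the path's product end.

Now how far each has changed. A note on terms: GFN2-xTB gave charges and Wiberg bond orders. Those same two bonds carry a C7-N1 bond order of 0.45 at the saddle point and a C7-Cl3 bond order of 0.74.

Next, the charge question: which partner gives? Between the two partners, the dimethylamine has given up charge at the saddle point, and the substrate has taken up charge at the saddle point.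

Now the energies: the scale is gas-phase free energy (low modes treated after Grimme, 298 K, 1 atm), from the complex of both partners, unless noted. Behind both geometries and energies stands the neural network potential OrbMol v2. How high is it, then? The computed step has a barrier of 44.4 kcal/mol. And the other side of the arrow? The step comes out with a reaction energy that comes to -7.9 kcal/mol between the minima at either end, with the products still together as an ion pair. One starting conformer lies behind the barrier. The potential was fitted to ωB97M-V in def2-TZVPD. The energy of the saddle point was lowered by three tenths of a kcal/mol, a correction fitted to DFT on like steps.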